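`C[S@@:8](=[O:4])[CH2:2][CH2:6]C=O>>C[S:8][OH:4].O=C[CH:6]=[CH2:2]`

`CCC[CH2:6][CH2:2][S@:8](C)=[O:4]>>CCC[CH:6]=[CH2:2].C[S:8][OH:4]`

Taken from left to right as drawn, each of the two reactions is a sulfoxide syn elimination.

The single change between the two structures is the group on C6: a formyl group in the formyl member, a propyl group in the propyl member. On the left-hand side of each reaction stands one molecule, a sulfoxide with S8 bonded to O4 and to C2, and C2 bonded to C6. On the right-hand side stand two molecules: methanesulfenic acid in both, beside propenal in the formyl member and pentene in the propyl member. In both reactions, the right-hand side has a new bond H6-O4 and C6-C2 rises to a double bond, while H6-C6 and C2-S8 are gone. The sulfur-oxygen bond is drawn double on the left-hand side and single on the right-hand side. The changed group sits on C6 on both sides, directly on an atom whose bonds change; on the right-hand side C6 is a carbon of the double bond C6-C2.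

Neither kind of energy has structures of its own: structures and harmonic frequencies are those of B3LYP-D3(BJ)/def2-SVP; the level B3LYP-D3(BJ)/def2-SVP and the gas phase are common to the four reaction energies; which member has the lower, that is the more negative, reaction energy is said only for differences above 1.0 kcal/mol; one definition serves both members: right-hand side less left-hand side, taken between the separate, relaxed molecules of the two sides; each free energy is that of ideal gases at 1 atm and 298.15 K; two product molecules have more free motion than the one reactant had, and only the free energy counts that gain of entropy.

Taken in electronic energy, the reaction energy is 11.4 kcal/mol in the formyl member's case and 12.5 kcal/mol in the propyl member's, so that the formyl member lies 1.1 kcal/mol lower.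

For the reaction energy in free energy the calculation returns -3.1 kcal/mol for the formyl member and -3.6 kcal/mol for the propyl member; the two differ by 0.5 kcal/mol: too close to call.

The propyl member's reaction energy less the formyl member's equals the energy of an exchange on paper, in which the propyl member's reaction runs forwards and the formyl member's backwards.

The shifts from electronic energy to free energy are -14.5 kcal/mol (the formyl member) and -16.1 kcal/mol (the propyl member): the difference goes from +1.1 kcal/mol to -0.5 kcal/mol, a change of 1.6 kcal/mol.

For this class the count runs over 80 pairs, which draw on 76 reactions: by size, reaction energies shift by 15.6 kcal/mol in the median and differences change by 0.8 kcal/mol; eight in ten differences change by no more than 1.4 kcal/mol; ranking is possible in electronic energy for 46 pairs: in free energy the ranking comes out the same in 36, opposite in none, too close to call in 10; this pair is one of the pairs counted for the class.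

Given a further pair from this class, take the difference as it stands in electronic energy and use that value in free energy: eight pairs out of ten stay within 1.4 kcal/mol; the lower member stays the lower in 36 of 46 pairs that can be ranked; a difference changes by 0.8 kcal/mol in the median, a reaction energy on its own shifts by 15.6 kcal/mol: at least twice as much; agreement between the two settings is counted; the accuracy of the harmonic treatment is a separate matter.

This pair: a change of 1.6 kcal/mol in the difference, outside the 1.4 kcal/mol that covers eight pairs in ten; the ranking that can be given in electronic energy, with the formyl member lower, is too close to call in free energy.

How often such an estimate holds was counted on some computed cases of the class; for further cases it may hold less often.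

B3LYP-D3(BJ)/def2-SVP puts the electronic reaction energies too low: on the same geometries ωB97M-V/def2-TZVP gives +17.4 kcal/mol for the formyl member and +17.7 kcal/mol for the propyl member. In free energy that makes +2.9 kcal/mol for the formyl member, which is uphill, not downhill.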